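In `OC[C:3](/[CH:2]=[CH:1]\[CH:5]=[CH2:7])=[O:8]>>OC[C:3]1=[CH:2][CH:1]=[CH:5][CH2:7][O:8]1` no bond has to be broken outright and one has to be made: C7-O8 forms. This new bond joins the carbonyl oxygen O8 to C7, the methylene end of the vinyl group. The rest of the change is a redistribution of bond orders along the chain that links these two atoms. The reactant `[CH2:7]=[CH:5]/[CH:1]=[CH:2]\[C:3](=[O:8])CO` is drawn with three double bonds on that chain, C3-O8, C1-C2 and C7-C5, separated by the single bonds C2-C3 and C5-C1. The C1-C2 double bond is drawn cis, with C3 and C5 on one side of it, so the chain can close on itself. Going along the chain from the oxygen, C3-O8 drops to a single bond. C2-C3 rises to a double bond. C1-C2 drops to a single bond. C5-C1 rises to a double bond. C7-C5 drops to a single bond. The product `OC[C:3]1=[CH:2][CH:1]=[CH:5][CH2:7][O:8]1` is a six-membered ring of one oxygen and five carbons, with two double bonds. Its ring runs O8, C3, C2, C1, C5, C7 and back to O8. The hydroxymethyl group stands on C3 on both sides of the arrow, and none of its bonds changes. Both structures are neutral and carry no formal charges.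

Each number in a solvent rests on single points at the gas-phase geometries, in electronic energy at B3LYP-D3(BJ)/def2-SVP, and is set against the gas phase; the barrier is counted from the minimum at the reactant end of the path; up to 0.5 kcal/mol counts as about the same. In the calculation the ring closure has a barrier of 18.7 kcal/mol in the gas phase. In the conductor-like model acetonitrile raises the barrier by 0.6 kcal/mol and toluene raises it by 0.2 kcal/mol: the second counts as about the same as in the gas phase. In SMD acetonitrile leaves the barrier unchanged to the tenth of a kcal/mol and toluene lowers it by 0.2 kcal/mol: both count as about the same as in the gas phase. The two continuum models part most for acetonitrile: SMD gives a barrier 0.6 kcal/mol lower than the conductor-like model. The open chain is the reactant end of this path and the closed ring is its product end. By charge is meant the IAO charge. The labelled atoms are O8 and C3 of the carbonyl group, the alkene carbons C2 and C1, and C5 and C7 of the vinyl group, and the bonds that change at them are C7-O8, C5-C1, C2-C3, C7-C5, C1-C2 and C3-O8. At the transition state the labelled atoms bear about as much charge, signs aside, as at the reactant end of the path. Of every 100 steps computed alike whose labelled atoms bear about as much charge, signs aside, at the transition state, acetonitrile in the conductor-like model lowers the barrier in 48, leaves it about the same in 35 and raises it in 17: this step is one of the 17 with the higher barrier; in SMD acetonitrile leaves this step's barrier about the same.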